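In `C[S@:4]([CH2:7][C:5](c1cccnc1)=[CH2:6])=[O:9]>>C[S:4][O:9][CH2:6][C:5](c1cccnc1)=[CH2:7]`, C6-O9 forms. In the same step C7-S4 breaks. As drawn, from left to right, this step is a [2,3]-sigmatropic rearrangement of an allylic sulfoxide or selenoxide (the Mislow-Evans type).

The reactant, `[CH2:6]=[C:5]([CH2:7][S@@:4](C)=[O:9])c1cccnc1`, is a sulfoxide: S4 carries a methyl group, the oxygen O9 and the methylene carbon C7, and it is drawn with a defined configuration. C7 links S4 to C5, and C5 is joined by a double bond to the terminal methylene carbon C6. The product, `[CH2:7]=[C:5]([CH2:6][O:9][S:4]C)c1cccnc1`, is a sulfenate ester. Its chain runs from the methyl group through S4 and O9 to C6, continues to C5 and ends at C7, now the terminal methylene carbon. S4 has two neighbours in the product, the methyl carbon and O9, and is drawn with no configuration. O9 stays bonded to S4 and takes on C6 as a second neighbour. In the same step C5-C7 rises to a double bond, C6-C5 drops to a single bond, and S4-O9 drops to a single bond.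

The groups at the reacting atoms are few. C5, the middle carbon of the unit C7, C5, C6, bears a pyridine ring, a six-membered ring with one nitrogen, and carries no hydrogen. One ring carbon lies between that nitrogen and the ring carbon bonded to C5. C6 and C7 each carry two hydrogens and no other substituent, in the reactant and in the product alike. The methyl group stays on S4 throughout, and O9 bears no substituent in the reactant. The bonds of the pyridine ring stand outside the change, and the ring is drawn the same on both sides of the reaction. At the saddle point the reacting atoms S4, O9, C6, C5 and C7 form a ring of five atoms.

Counted from the minimum at the reactant end of the path, the energies are electronic, at B3LYP-D3(BJ)/def2-SVP in the gas phase; how far a bond has come is measured by the share made of its change in Wiberg bond order from end to end of the path. 13.6 kcal/mol up to the saddle point, -10.3 kcal/mol from end to end of the path. At the saddle point C6-O9 measures 2.07 Å (bond order 0.36) and C7-S4 measures 2.46 Å (bond order 0.37). On the mean the two forming and breaking bonds have come 46% of their way at the saddle point; the 96 steps of its class computed alike show a median of 45%, eight of ten between 39% and 49%: this step lies inside that span. Up to a reaction energy of -10.2 kcal/mol, their median, these steps make up the more downhill half, with saddle points at a median of 43%; the other half at 47%: in this class the bonds have come less far at the saddle points of the more downhill steps; this step is of the more downhill half. Three classes computed alike, in the order of their median reaction energies, each with that median and with the median of how far the bonds have come at its saddle points: a 1,3-dipolar cycloaddition of a nitrile imine to an imine, 39 steps: -52.4 kcal/mol, 21%; this step's class, 96 steps: -10.2 kcal/mol, 45%; a ring opening of an aziridine to an azomethine ylide, 51 steps: -1.2 kcal/mol, 58%. Within 6 points of the median of this step's class: there lie eight of ten or more of its steps, and so much a next step of the class has to allow for; less far the more downhill that next step is. Oxidised sulfur needs a larger basis than def2-SVP. With the geometries unchanged, a better level, ωB97M-V/def2-TZVP, gives this step a barrier of 26.2 kcal/mol and a reaction energy of +0.9 kcal/mol. At ωB97M-V/def2-TZVP the median reaction energy for this step's class would be about -1 kcal/mol in place of -10.2 kcal/mol. At ωB97M-V/def2-TZVP the median reaction energy for the ring opening of an aziridine to an azomethine ylide would be about +7 kcal/mol in place of -1.2 kcal/mol, so over half of the steps counted for it are uphill, not downhill. By experiment, the equilibrium between an allylic sulfoxide and its sulfenate usually lies on the side of the sulfoxide.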